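`C[C:6](C)([OH:7])[CH2:1][N:2](N)N`

Two methyl groups and a hydroxyl group sit on C6, the neighbouring methylene carbon C1 carries a nitrogen, and that nitrogen, N2, carries two amino groups: `C[C:6](C)([OH:7])[CH2:1][N:2](N)N>>C[C:6](C)([N:2](N)N)[CH2:1][OH:7]`. In this step a carbon-nitrogen bond forms, a carbon-oxygen bond forms, a carbon-nitrogen bond breaks and a carbon-oxygen bond breaks; the steps of its class, steps that start from one molecule, taken from two public data sets and computed anew, all share this pattern of bonds between the same elements. Membership goes by the changing bonds and by which of them share an atom, not by what else the molecule bears; the largest member has 9 non-hydrogen atoms. The reactant `C[C:6](C)([OH:7])[CH2:1][N:2](N)N` is an open chain with no formal charge, an alcohol at one carbon and a group of three nitrogens at the next. C6 bears no hydrogen: its four neighbours are the two methyl carbons, C1 and the oxygen O7. O7 carries one hydrogen and is the only oxygen in the molecule. C1 has two hydrogens, and its other neighbours are C6 and N2. N2 bears no hydrogen; its three neighbours are C1 and the two amino nitrogens, each of which carries two hydrogens. Two bonds break: C6-O7 breaks and C1-N2 breaks. At the saddle point the atoms C6, O7, C1 and N2 form a ring of four atoms. In the product `C[C:6](C)([CH2:1][OH:7])[N:2](N)N` the new bonds are C6-N2 and C1-O7: C6 now bears N2 with its amino groups, next to the two methyl groups, and C1 bears the hydroxyl oxygen O7. Measured from the minimum at the reactant end of the path, the two barriers share one level, B3LYP-D3(BJ)/def2-SVP, which also gave geometries and harmonic frequencies; the gas counts as ideal, 1 atm, 298.15 K; in this class one molecule passes through the saddle point. From electronic to Gibbs free energy a barrier adds three changes: zero-point energy, thermal enthalpy, and entropy times minus the temperature. -4.1 kcal/mol: that is the correction of this step, whose barrier is 88.6 kcal/mol in electronic energy and 84.5 kcal/mol in free energy. Taken alone the entropy term amounts to -0.7 kcal/mol; with one molecule, translation is kept and rotation nearly so, and what changes is vibration. 104 steps of the class are counted: their median correction is -4.1 kcal/mol, and four of five run from -5.5 kcal/mol to -2.4 kcal/mol; this step's correction lies inside that range. Taking 4.1 kcal/mol off the electronic barrier of each of these steps gave the one in free energy to within 1.7 kcal/mol in at least four cases in five: the margin to keep. 88.6 kcal/mol less 4.1 kcal/mol leaves 84.5 kcal/mol; computed: 84.5 kcal/mol; the gap, 0.0 kcal/mol, lies inside the margin.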